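We begin with the ring of five atoms in which the bonds change, and we write the reaction as drawn beside it: `COC(=O)[C:1](C#N)=[N+:9]=[N-:3].COC(=O)O[CH:7]=[CH2:6]>>COC(=O)O[C@H:7]1[C@:1](C#N)(C(=O)OC)[N:9]=[N:3][CH2:6]1`. On the board the ring holds C1, N9 and N3 of the diazo compound, and C6 and C7 of the alkene. As drawn, from left to right, this step is a 1,3-dipolar cycloaddition of a diazo compound to an alkene.

Take the left side of the arrow. C1 carries the ester group and the cyano group, and it is joined to N9, which in turn is joined to N3. As drawn, N9 bears the positive formal charge and N3 the negative one. In the alkene, C7 carries one hydrogen and the oxygen of the carbonate group, and C6 is the methylene end.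

Now the right side of the arrow. Two bonds form, C1-C7 and N3-C6, and that closes a five-membered ring in which C7 is joined to C1 and C6, and N3 is joined to N9 and C6. C1 now has four neighbours: C7, N9, the ester group and the cyano group. C1-N9 drops to a single bond, and C7-C6 drops to a single bond. Between N9 and N3 the drawing has a double bond on both sides of the arrow.

Before we follow the path, we fix two conventions. Barriers are counted from the complex of the two partners; unless something else is named they are given in electronic energy, in the gas phase, at B3LYP-D3(BJ)/def2-SVP. The bond orders are of Wiberg's kind, in the IAO basis.

We look at C1 and C7, and at N3 and C6. At 5% of the stretch of the path in which the bonds change the electronic energy at B3LYP-D3(BJ)/def2-SVP in the gas phase is 13.9 kcal/mol above the complex of the two partners, with C1-C7 at 2.68 Å (bond order 0.05), N3-C6 at 2.44 Å (0.08).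

Where does the transition state lie? The transition state lies at 45% of the stretch of the path in which the bonds change. Judged by how far the bond changes have come, the transition state is early. The path runs in one stage.

How high does it stand? The climb comes out as a 25.5 kcal/mol barrier at B3LYP-D3(BJ)/def2-SVP in the gas phase, in electronic energy, above the complex of the two partners. Beside it stands a 27.8 kcal/mol barrier at ωB97M-V/def2-TZVP//B3LYP-D3(BJ)/def2-SVP in the gas phase, in electronic energy, above the complex of the two partners.

Where do C1-C7 and N3-C6 stand beyond the transition state? At 75% of the stretch of the path in which the bonds change the electronic energy at B3LYP-D3(BJ)/def2-SVP in the gas phase is 13.5 kcal/mol above the complex of the two partners, with C1-C7 at 1.99 Å (bond order 0.65), N3-C6 at 1.69 Å (0.84). The path goes on beyond the point at 75% of that stretch: the energy there is still 25.0 kcal/mol above the minimum at the product end of the path. The calculation gives a reaction energy of -11.5 kcal/mol at B3LYP-D3(BJ)/def2-SVP in the gas phase, in electronic energy, between the minima at the two ends of the path. B3LYP-D3(BJ)/def2-SVP puts this step's reaction energy too high: on the same geometries ωB97M-V/def2-TZVP gives -20.7 kcal/mol.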